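`CC[O:3][C:7]1(COC(C)(C)C)[N:2]=[N:1]1>>CC[O:3][C:7]COC(C)(C)C.[N:2]#[N:1]`

`CC[O:3][C:7]1(COC(C)=O)[N:2]=[N:1]1>>CC[O:3][C:7]COC(C)=O.[N:2]#[N:1]`

The pair shown is made of two reactions of a single class: each time, from left to right as drawn, a loss of dinitrogen from a diazirine to a carbene.

One swap separates the two structures: where the tert-butoxy member has its tert-butoxy group, the acetoxy member has an acetoxy group. Left-hand side, each time: one molecule, with a three-membered ring of C7, N1 and N2, the two nitrogen atoms doubly bonded to each other. C7 bears an ethoxy group through O3 and a methylene carbon that carries the varied group. Right-hand side, each time: two separate molecules. One is dinitrogen, made of N1 and N2. The other is the carbene, with C7 as its carbene carbon, bonded to O3 and the methylene carbon. The bond changes are common to both reactions. C7-N1 and C7-N2 are gone on the right-hand side, and no ring remains. N2-N1 is drawn double on the left and triple on the right, and that third bond between the two nitrogen atoms is what the right-hand side has and the left-hand side lacks. The varied group sits on neither C7 nor a nitrogen atom: it is bonded to the methylene carbon, further off from C7, on both sides of each reaction.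

One definition serves both members: right-hand side less left-hand side, taken between the separate, relaxed molecules of the two sides; lower means more negative or less positive, and a lower member is named only where the two differ by more than 1.0 kcal/mol; reactants and products keep the structures optimised at B3LYP-D3(BJ)/def2-SVP, at whichever level their energy is computed; neither the kind of energy nor the medium changes: each number is an electronic reaction energy in the gas phase.

The tert-butoxy member has a reaction energy of 3.9 kcal/mol at B3LYP-D3(BJ)/def2-SVP, the acetoxy member one of 4.6 kcal/mol; the two differ by 0.7 kcal/mol: too close to call.

Taken at ωB97M-V/def2-TZVP, the reaction energy is -1.2 kcal/mol in the tert-butoxy member's case and 0.5 kcal/mol in the acetoxy member's: the tert-butoxy member is lower in reaction energy by 1.7 kcal/mol.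

Subtracting the tert-butoxy member's reaction energy from the acetoxy member's gives the energy of a formal exchange: the acetoxy member's reaction forwards, the tert-butoxy member's backwards.

The step from B3LYP-D3(BJ)/def2-SVP to ωB97M-V/def2-TZVP changes the reaction energy of the tert-butoxy member by -5.1 kcal/mol and that of the acetoxy member by -4.1 kcal/mol; the difference was +0.7 kcal/mol and becomes +1.7 kcal/mol: a change of 1.0 kcal/mol.

From 78 reactions of this class 102 pairs were formed and counted: signs aside, the median is 6.2 kcal/mol for a reaction energy's shift and 0.4 kcal/mol for a difference's change, and 0.9 kcal/mol bounds the change in eight pairs out of ten; ranking is possible at B3LYP-D3(BJ)/def2-SVP for 64 pairs: at ωB97M-V/def2-TZVP the ranking comes out the same in 55, opposite in none, too close to call in 9; the pairs counted for the class include this pair.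

Given a further pair from this class, take the difference as it stands at B3LYP-D3(BJ)/def2-SVP and use that value at ωB97M-V/def2-TZVP: eight pairs out of ten stay within 0.9 kcal/mol; of the 64 ranked pairs the ranking survives in 55; one reaction energy alone shifts by 6.2 kcal/mol in the median, at least double the 0.4 kcal/mol of a difference; the counts compare one setting with the other and give no verdict on either level.

This pair: a change of 1.0 kcal/mol in the difference, outside the 0.9 kcal/mol that covers eight pairs in ten; at B3LYP-D3(BJ)/def2-SVP no lower member can be named, while at ωB97M-V/def2-TZVP the tert-butoxy member lies lower.

How often such an estimate holds was counted on some computed cases of the class; for further cases it may hold less often.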